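Start with the methoxycarbonyloxy member as drawn: `Fc1ccc([N:4]=[N+:8]=[N-:5])cc1.COC(=O)OC[C:2]#[CH:9]>>COC(=O)OC[c:2]1[n:4](-c2ccc(F)cc2)[n:8][n:5][cH:9]1`. The azide `[N-:5]=[N+:8]=[N:4]c1ccc(F)cc1` carries a fluorophenyl ring on N4, with N8 in the middle of the chain and N5 at its open end. The alkyne `[CH:9]#[C:2]COC(=O)OC` has a hydrogen on C9 and a methylene group on C2, and that methylene carries the oxygen of the carbonate. N4-C2 and N5-C9 form. The product `COC(=O)OC[c:2]1[cH:9][n:5][n:8][n:4]1-c1ccc(F)cc1` has a five-membered ring with the aryl group on N4 and the tether on C2.

What differs in the acetoxymethyl member? Its reaction is `Fc1ccc([N:4]=[N+:8]=[N-:5])cc1.CC(=O)OCC[C:2]#[CH:9]>>CC(=O)OCC[c:2]1[n:4](-c2ccc(F)cc2)[n:8][n:5][cH:9]1`. The azide is the same, and a methylene carbon again stands next to C2. The change lies beyond that carbon: here a chain of two methylene groups leads from C2 to the oxygen of an acetate ester. The oxygen stands one carbon from C2 in the first alkyne and two carbons from C2 in the second, and neither reacting carbon carries a new atom.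

What should that do to the barrier? The forecaster reasoned that neither group would conjugate with the triple bond. It expected a difference passed inductively through the bonds, stronger with the oxygen closer to C2. It argued that a lower empty orbital on the alkyne should lower the barrier a little. It expected the methoxycarbonyloxy member to have the lower barrier, and it put a figure on the gap.

What follows is electronic energy at ωB97M-V/def2-TZVP on geometries from B3LYP-D3(BJ)/def2-SVP in the gas phase, with each barrier counted from the separated molecules, wherever nothing else is named. The blind forecast that the methoxycarbonyloxy member would have the lower barrier holds: the barrier in electronic energy above the separated molecules at ωB97M-V/def2-TZVP//B3LYP-D3(BJ)/def2-SVP in the gas phase for the acetoxymethyl member, 19.4 kcal/mol, is higher than that for the methoxycarbonyloxy member, 16.5 kcal/mol. As for the size of the gap, the blind forecast of 1.2 kcal/mol for the gap by which the methoxycarbonyloxy member would lie below the other, both barriers taken in electronic energy above the separated molecules at ωB97M-V/def2-TZVP//B3LYP-D3(BJ)/def2-SVP in the gas phase, came out 1.7 kcal/mol too small, which counts as a hit. In the calculation, the barrier in electronic energy above the separated molecules at ωB97M-V/def2-TZVP//B3LYP-D3(BJ)/def2-SVP in the gas phase of the methoxycarbonyloxy member lies 2.9 kcal/mol below that of the acetoxymethyl member.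

What do the transition states look like? Bond orders are Wiberg bond orders in the IAO basis and charges are IAO charges, at B3LYP-D3(BJ)/def2-SVP. The two bonds to ask about are N4-C2, on the carbon that bears the changed tether, and N5-C9, on the carbon that bears the hydrogen. At the transition state of the methoxycarbonyloxy member, N5-C9 and N4-C2 are about equally far along. Setting the two members side by side, the two members are about the same in the mean share of their change in bond order that the two forming bonds have made, the charge on N4, the charge on N5, the charge on C2, the charge on C9 and the synchronicity, all at the transition state. As for the place of the saddle point on the path, the transition state is early in both members.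

Where does the step end? The reaction energy in electronic energy between the separate, relaxed molecules of the two sides at ωB97M-V/def2-TZVP//B3LYP-D3(BJ)/def2-SVP in the gas phase for the acetoxymethyl member, -73.1 kcal/mol, is higher than that for the methoxycarbonyloxy member, -75.0 kcal/mol.

Last come the two barriers as the geometry calculation gives them: the barrier in electronic energy above the separated molecules at B3LYP-D3(BJ)/def2-SVP in the gas phase for the methoxycarbonyloxy member, 9.6 kcal/mol, is lower than that for the acetoxymethyl member, 12.5 kcal/mol.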